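What exactly is "the barrier" of the step `CC[C:3]1=[CH:8][C:7](=O)[C@@H:9]1[Si](C)(C)C>>CC/[C:3]([CH:8]=[C:7]=O)=[CH:9]\[Si](C)(C)C`, when one saddle point can be quoted as several different numbers?

Begin with the bonds. C7-C9 breaks. C7-C8 rises to a double bond, C3-C9 rises to a double bond, and C8-C3 drops to a single bond. In the product, C7 carries double bonds to both the oxygen and C8. C9 bears the trimethylsilyl group and C3 bears the ethyl group. The reactant has a four-membered ring, and the product has no ring.

The step drawn here, read from left to right, is an electrocyclic ring opening of a cyclobutenone to a vinylketene.

Now the open questions. How high is the saddle point above the starting material? From which point on the energy surface is that height taken? What happens to it when the method changes on the same geometries, and what happens when a surrounding medium is added? And where does the step end?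

Every number needs a stated setting. Here, the level is ωB97M-V/def2-TZVP//B3LYP-D3(BJ)/def2-SVP in the gas phase and the energies are given in electronic energy, unless something else is named; a barrier is counted from the reactant at its lowest located minimum. With that in place, the climb to the saddle point comes out as a 28.9 kcal/mol barrier in electronic energy above the reactant at its lowest located minimum at ωB97M-V/def2-TZVP//B3LYP-D3(BJ)/def2-SVP in the gas phase.

Next, the starting point. There is one molecule here, with no partner to separate from. The path that descends from the saddle point ends in a minimum of its own on the reactant side, and a barrier can be taken from that minimum as well. Taken that way, the calculation has a 28.9 kcal/mol barrier in electronic energy above the minimum at the reactant end of the path at ωB97M-V/def2-TZVP//B3LYP-D3(BJ)/def2-SVP in the gas phase.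

Then the method. Keep the structures and change only the way the energy is evaluated. Keeping the structures of the saddle point and of the minima on both sides as B3LYP-D3(BJ)/def2-SVP gave them, the barrier in electronic energy above the reactant at its lowest located minimum in the gas phase is 25.9 kcal/mol at B3LYP-D3(BJ)/def2-SVP, 26.1 kcal/mol at B3LYP-D3(BJ)/6-31G(d), 29.1 kcal/mol at PBE0-D3(BJ)/def2-SVP, 31.3 kcal/mol at ωB97X-D/def2-SVP and 28.9 kcal/mol at ωB97M-V/def2-TZVP.

Each of these can be set against the method that produced the geometries. Changing the basis set alone comes up for comparison at the start. In electronic energy in the gas phase, the change from B3LYP-D3(BJ)/def2-SVP to B3LYP-D3(BJ)/6-31G(d)//B3LYP-D3(BJ)/def2-SVP moves the barrier, counted from the reactant at its lowest located minimum, by 0.2 kcal/mol, which counts as about the same. Now the functional changes and the basis set stays. In electronic energy in the gas phase, the change from B3LYP-D3(BJ)/def2-SVP to PBE0-D3(BJ)/def2-SVP//B3LYP-D3(BJ)/def2-SVP raises the barrier, counted from the reactant at its lowest located minimum, by 3.2 kcal/mol. A further functional on that basis set gives the next shift. In electronic energy in the gas phase, the change from B3LYP-D3(BJ)/def2-SVP to ωB97X-D/def2-SVP//B3LYP-D3(BJ)/def2-SVP raises the barrier, counted from the reactant at its lowest located minimum, by 5.4 kcal/mol.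

A surrounding medium comes last, with two continuum models for each of two solvents. The pair for the first solvent runs like this. Going from the gas phase to a conductor-like polarizable continuum model of toluene at B3LYP-D3(BJ)/def2-SVP, in electronic energy, moves the barrier, counted from the reactant at its lowest located minimum, by 1.0 kcal/mol, which counts as about the same. Going from the gas phase to the SMD (solvation model based on density) continuum model of toluene at B3LYP-D3(BJ)/def2-SVP, in electronic energy, raises the barrier, counted from the reactant at its lowest located minimum, by 1.2 kcal/mol. The second solvent has its own pair. Going from the gas phase to a conductor-like polarizable continuum model of acetonitrile at B3LYP-D3(BJ)/def2-SVP, in electronic energy, raises the barrier, counted from the reactant at its lowest located minimum, by 1.9 kcal/mol. Going from the gas phase to the SMD (solvation model based on density) continuum model of acetonitrile at B3LYP-D3(BJ)/def2-SVP, in electronic energy, raises the barrier, counted from the reactant at its lowest located minimum, by 2.0 kcal/mol.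

Where does the step lead? It ends at the vinylketene `CC/C(C=C=O)=C\[Si](C)(C)C`, with a reaction energy of 1.3 kcal/mol in electronic energy between the minima at the two ends of the path at B3LYP-D3(BJ)/def2-SVP in the gas phase. Beside that stands a reaction energy of 2.9 kcal/mol in electronic energy between the minima at the two ends of the path at ωB97M-V/def2-TZVP//B3LYP-D3(BJ)/def2-SVP in the gas phase.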